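Question: which bonds change when the two molecules of `C[C:3](C)=[N+:9]=[N-:7].C[CH:8]=[S:6]>>C[C:3]1(C)[N:9]=[N:7][C@@H:8](C)[S:6]1` react, how far have they come at the saddle point, and how high is the barrier?

C3-S6 and N7-C8 have to be made: two bonds form, and the drawing shows no bond that breaks. C3-N9 drops to a single bond, and S6-C8 drops to a single bond. N9-N7 is drawn double on both sides of the arrow. As drawn, from left to right, this step is a 1,3-dipolar cycloaddition of a diazo compound to a thiocarbonyl group. Partner A is `C[C:3](C)=[N+:9]=[N-:7]`, which bears C3, N7 and N9, and partner B is `C[CH:8]=[S:6]`, which bears S6 and C8.

Now the atoms themselves. In partner A the formal plus charge stands on N9 and the formal minus charge on N7. C3 carries two methyl groups and no hydrogen. In partner B, C8 carries one methyl group and one hydrogen, and S6 is bonded to C8 alone. S6 joins C3 and N7 joins C8, so a ring closes. The product is a ring of five atoms, running C3, N9, N7, C8, S6, and it bears no formal charges.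

Several questions are open. Does one new bond run ahead of the other at the saddle point? How much of the old bonding remains there? Which partner hands over electrons, and what does it cost to bend each partner into shape?

The saddle point has a single imaginary frequency of 272i cm-1, and it shows lengths of 2.54 Å for C3-S6 and 2.26 Å for N7-C8 at the transition state. The finished ring has C3-S6 at 1.86 Å at the product end of the path and N7-C8 at 1.48 Å. To judge how far each bond has come, a measure is needed: by bond order is meant the Wiberg bond order in the IAO basis, by charge the IAO charge, at B3LYP-D3(BJ)/def2-SVP. The two new links stand at a C3-S6 bond order of 0.27 at the transition state and an N7-C8 bond order of 0.29. N7-C8 and C3-S6 are about equally far along at the transition state, and the two forming bonds have made 25% of their change in bond order on average at the transition state. The saddle point is early, and along the path the bonds change in one stage. The bonds already present in the partners keep a C3-N9 bond order of 1.33 at the transition state, an S6-C8 bond order of 1.59 and an N9-N7 bond order of 2.26.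

As for the electrons, partner A has given up 0.20 e of charge at the transition state, and partner B has taken up 0.20 e of charge at the transition state.

Energies enter now, and they stand in the setting, unless another is named: electronic energy, ωB97X-D/def2-SVP//B3LYP-D3(BJ)/def2-SVP, the gas phase, with a barrier measured from the separated molecules. Between the frontier orbitals of the partners, the gap from the HOMO of partner B to the LUMO of partner A at B3LYP-D3(BJ)/def2-SVP, 5.0 eV, is larger than the gap from the HOMO of partner A to the LUMO of partner B at B3LYP-D3(BJ)/def2-SVP, 3.3 eV. On the cost of bending, the electronic distortion energy of partner A at B3LYP-D3(BJ)/def2-SVP in the gas phase, 10.7 kcal/mol, is larger than that of partner B, 3.4 kcal/mol. Set against this stands an electronic interaction energy of -19.3 kcal/mol between the two distorted partners at the transition state at B3LYP-D3(BJ)/def2-SVP in the gas phase.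

How high is the barrier? The calculation gives a barrier that comes to -1.6 kcal/mol in electronic energy above the separated molecules at ωB97X-D/def2-SVP//B3LYP-D3(BJ)/def2-SVP in the gas phase. Beside it stands a barrier that comes to 4.3 kcal/mol in electronic energy above the complex of the two partners at ωB97X-D/def2-SVP//B3LYP-D3(BJ)/def2-SVP in the gas phase. Keep basis-set superposition in mind: with a double-zeta basis, partners that sit close use each other's basis functions, so the complex and the saddle point both come out a few kcal/mol too low relative to the separated molecules. The minus sign means that the saddle point lies below the separated molecules, which first bind to a complex 5.9 kcal/mol below them.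

Where does the step end? It ends at a reaction energy of -40.4 kcal/mol in electronic energy between the separate, relaxed molecules of the two sides at ωB97X-D/def2-SVP//B3LYP-D3(BJ)/def2-SVP in the gas phase.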